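What can be read off the structures comes from the reaction as drawn, `c1cncc([C:9](=[O:4])/[CH:2]=[CH:3]\[O:7][SiH3:5])c1>>c1cncc(/[C:9]([O:4][SiH3:5])=[CH:2]/[CH:3]=[O:7])c1`. The reactant is `[O:4]=[C:9](/[CH:2]=[CH:3]\[O:7][SiH3:5])c1cccnc1` and the product is `[O:7]=[CH:3]/[CH:2]=[C:9](\[O:4][SiH3:5])c1cccnc1`. In the reactant, C9 is a ketone carbon: it carries the doubly bonded oxygen O4, the carbon C2 and a pyridine ring. The ring is joined to C9 through a ring carbon that stands two bonds from the ring nitrogen. C2 and C3 each bear one hydrogen and no further substituent. C3 also carries O7, and O7 carries the silyl group, whose silicon Si5 has three hydrogens and no carbon on it. Across the double bond C2-C3, the atoms C9 and O7 stand cis as drawn.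

The step drawn here, read from left to right, is a 1,5-shift of a silyl group between the two oxygens of a silyl enol ether of a 1,3-dicarbonyl compound.

Read from left to right, the drawing asks for one bond to form and one to break: O4-Si5 forms and O7-Si5 breaks. Si5 is the one atom that changes its partner, and it passes between the two ends of the chain O4, C9, C2, C3, O7. The bonds of that chain are redrawn in the same step. C9-C2 rises to a double bond, and C3-O7 rises to a double bond. O4-C9 drops to a single bond, and C2-C3 drops to a single bond.

The product therefore carries the silyl group on O4. C9 now bears O4, C2 and the pyridine ring, which stays on C9 throughout and has no bond redrawn in this step. C3 bears its one hydrogen and the doubly bonded oxygen O7, so it has become an aldehyde carbon. Across the double bond C9-C2, the atoms O4 and C3 stand cis as drawn.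

The two ends of the chain are unlike. The C9 end has the pyridine ring on it and the C3 end has a hydrogen, so the product is a different compound from the reactant: a ketone with a silyl ether at the far end of its chain has given way to an aldehyde with the silyl ether at the carbon that bears the ring. The drawing fixes which atoms change partners. It gives no position along the path, and for that the discussion turns to the calculation.

How far a bond has come means the share that it has made of its change in Wiberg bond order between the path's two ends; energies are electronic, at B3LYP-D3(BJ)/def2-SVP, in the gas phase, counted from the minimum at the reactant end of the path. 5.7 kcal/mol is the barrier, +1.0 kcal/mol the reaction energy. The saddle point in numbers: O4-Si5 1.91 Å (bond order 0.47) and O7-Si5 1.90 Å (bond order 0.48). At the saddle point the two forming and breaking bonds have come 50% of their way on the mean; its class, 49 steps computed alike, has a median of 50%, with eight of ten from 49% to 50%: this step lies at the upper edge of that span, within a point of its end. Cut in two at their median reaction energy, +0.7 kcal/mol, these steps stand so: the less uphill half has its saddle points at a median of 50%, the other half at 50%: within a point of each other: in this class the two halves do not part; this step is of the more uphill half. Beside two other classes computed alike, from the most downhill on, each with its median reaction energy and the median of how far the bonds have come at its saddle points: 44 steps of the kind an uncatalysed four-centre hydrosilylation of a carbonyl group: -36.5 kcal/mol, 42%; 246 steps of the kind a retro-Diels-Alder loss of carbon dioxide from the bicyclic adduct of a 2-pyrone and an alkene: -9.5 kcal/mol, 54%; this step's own class, 49 steps: +0.7 kcal/mol, 50%. Within one point of the median of this step's class: there lie eight of ten or more of its steps, and so much a next step of the class has to allow for.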